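`CC/[C:5](=[N:4]\C)[O:9][c:2]1ccccc1`

Both reactions share one skeleton and one event: a phenyl ring, attached through its carbon C2, leaves oxygen O9 for nitrogen N4, and the methyl group on N4 stays in place. The ethyl member is drawn as `CC/[C:5](=[N:4]\C)[O:9][c:2]1ccccc1>>CC[C:5]([N:4](C)[c:2]1ccccc1)=[O:9]`, and the 2-pyridyl member as `C/[N:4]=[C:5](\c1ccccn1)[O:9][c:2]1ccccc1>>C[N:4]([C:5](c1ccccn1)=[O:9])[c:2]1ccccc1`. In each, C2-N4 forms and C2-O9 breaks in the same step, while C5-N4 drops to a single bond and O9-C5 rises to a double bond.

One thing differs: the group on C5. The ethyl group is attached there through its methylene carbon. The 2-pyridyl group is attached through a ring carbon, and the ring nitrogen stands next to that carbon. C5 keeps its three neighbours as drawn, and the varied group therefore sits beside the reacting centre and makes or breaks none of the drawn bonds. It stands next to an atom bonded to both N4 and O9, the two atoms that gain or lose a bond to C2.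

This discussion keeps to the two computed paths and assigns no cause to any number. Three questions are open. How high is the barrier in each member? What happens at each transition state to C2-N4, the bond that forms, and then to C2-O9, the bond that breaks? Where does the step end?

Energies are given in electronic energy at ωB97M-V/def2-TZVP//B3LYP-D3(BJ)/def2-SVP in the gas phase, unless something else is named, and a barrier is counted from the reactant at its lowest located minimum. For the transfer of the phenyl ring, from the ethyl member to the 2-pyridyl member the barrier in electronic energy above the reactant at its lowest located minimum at ωB97M-V/def2-TZVP//B3LYP-D3(BJ)/def2-SVP in the gas phase goes down by 1.8 kcal/mol, from 40.9 kcal/mol to 39.1 kcal/mol.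

Now the two transition states, beginning with the bonds at C2. Bond orders are Wiberg bond orders in the IAO basis, at B3LYP-D3(BJ)/def2-SVP. Set side by side, the two members are about the same in the C2-N4 distance, the C2-O9 distance, the share of its change in bond order that C2-N4 has made and the share of its change in bond order that C2-O9 has made, all at the transition state. Along the path, the transition state is central in both members.

Next comes the far end of the step, the two amide products with the phenyl ring on N4. In the calculation, the reaction energy in electronic energy between the separate, relaxed molecules of the two sides at ωB97M-V/def2-TZVP//B3LYP-D3(BJ)/def2-SVP in the gas phase for the ethyl member, -20.7 kcal/mol, and that for the 2-pyridyl member, -20.8 kcal/mol, are about the same.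

One comparison of the barriers remains, and the reader can lay it beside the first. With the energies taken at the level of the geometries, the barrier in electronic energy above the reactant at its lowest located minimum at B3LYP-D3(BJ)/def2-SVP in the gas phase for the ethyl member, 40.5 kcal/mol, is higher than that for the 2-pyridyl member, 39.1 kcal/mol.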